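How far along its path does the saddle point of this step lie, and where does that place the step among others of its class?

At the reactant end of the path, before any bond has started to change, the reaction `[CH:3]#[N+:7][S-:6].FC(F)(F)[C:8]#[N:2]>>FC(F)(F)[c:8]1[s:6][n:7][cH:3][n:2]1` consists of two separate molecules. The step drawn here, read from left to right, is a 1,3-dipolar cycloaddition of a nitrile sulfide to a nitrile.

The nitrile sulfide is `[CH:3]#[N+:7][S-:6]`, a chain of three heavy atoms, C3, N7 and S6, in that order. C3 carries one hydrogen and no other group, and this is the only hydrogen in the whole system. N7 stands in the middle of the chain with a formal positive charge and bears no group. S6 is the terminal atom, with a formal negative charge, and it bears no group either.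

The nitrile is `FC(F)(F)[C:8]#[N:2]`, in which C8 and N2 are joined by a triple bond. N2 is the bare terminal atom. C8 carries the trifluoromethyl group, so the three fluorine atoms stand one carbon away from C8 and none is bonded to it directly.

Each end of the three-atom chain meets one end of the triple bond. C3 joins N2, and C3-N2 forms as a new bond. S6 joins C8, and S6-C8 forms as a new bond. Two bonds form, and as drawn none breaks. C3-N7 is a triple bond in the drawing on the left and a ring bond in the drawing on the right, and N2-C8 is the same case. The sulfur-nitrogen link of the nitrile sulfide remains in place.

The product `FC(F)(F)[c:8]1[s:6][n:7][cH:3][n:2]1` is a five-membered ring. Read round the ring, its atoms run S6, N7, C3, N2, C8 and back to S6. Three of these atoms come from the nitrile sulfide and two from the nitrile. The hydrogen stays on C3, which now stands between N7 and N2. The trifluoromethyl group stays on C8, which now stands between N2 and S6. Nothing leaves, and the product holds every atom of the two reactants.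

How far a bond has come means the share that it has made of its change in Wiberg bond order between the path's two ends; energies are electronic, at B3LYP-D3(BJ)/def2-SVP, in the gas phase, counted from the complex of the two partners. 7.0 kcal/mol is the barrier, -55.6 kcal/mol the reaction energy. At the saddle point C3-N2 measures 2.19 Å (bond order 0.24) and S6-C8 measures 2.58 Å (bond order 0.26). 19%: so far, on the mean, the two forming bonds have come at the saddle point; over 55 steps of the class, computed alike, the median is 20%, and the middle eight tenths run from 17% to 22%: this step lies inside that span. Cut in two at their median reaction energy, -51.7 kcal/mol, these steps part so: the more downhill half has its saddle points at a median of 18%, the other half at 21%: in this class the bonds have come less far at the saddle points of the more downhill steps; this step is of the more downhill half. Three classes computed alike, in the order of their median reaction energies, each with that median and with the median of how far the bonds have come at its saddle points: this step's own class, 55 steps: -51.7 kcal/mol, 20%; 97 steps of the kind a [3,3]-sigmatropic rearrangement of an allylic imidate to an amide (the Overman type): -19.2 kcal/mol, 45%; 85 steps of the kind a retro-hetero-Diels-Alder loss of sulfur dioxide from a sultine to a diene: +7.3 kcal/mol, 55%. On a next step of this step's class allow for 3 points to either side of the class's median: eight of ten or more of its steps lie within that; less far the more downhill that next step is.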